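The bonds that have to be made and broken are read from the reaction as drawn: `C[C:5]1=[CH:1][C@H:7]2[C:3](c3ccccc3)=[CH:6][C@@H:11]1[C:2](=O)[O:9]2>>O=[C:2]=[O:9].C[c:5]1[cH:11][cH:6][c:3](-c2ccccc2)[cH:7][cH:1]1`. The step drawn here, read from left to right, is a retro-Diels-Alder loss of carbon dioxide from the bicyclic adduct of a 2-pyrone and an alkyne.

Two bonds break, C11-C2 and C7-O9, and the drawing marks no bond between atoms that were unconnected in the reactant. The reactant `C[C:5]1=[CH:1][C@@H:7]2[O:9][C:2](=O)[C@H:11]1[CH:6]=[C:3]2c1ccccc1` is a bicyclic lactone with C7 and C11 as its bridgeheads. Three bridges of two atoms each join these carbons. In the lactone bridge, C2 is bound to C11, O9 is bound to C7, and C2 also carries the carbonyl oxygen. The second bridge runs from C7 through C1 and C5 to C11, with a double bond C5-C1. The third runs from C7 through C3 and C6 to C11, with a double bond C6-C3. A methyl group sits on C5 and a phenyl group on C3, while C1, C6, C7 and C11 each carry one hydrogen. The lactone bridge leaves as `O=[C:2]=[O:9]`, in which C2 is bound to the former carbonyl oxygen and to O9, and O9-C2 rises to a double bond. The six carbons of the bridgeheads and the other two bridges make up the new benzene ring of `C[c:5]1[cH:11][cH:6][c:3](-c2ccccc2)[cH:7][cH:1]1`, a methylbiphenyl. In this ring, C11-C6, C11-C5, C3-C7 and C7-C1 gain double-bond character, and C5-C1 and C6-C3 are drawn as ring bonds of the benzene. The methyl group on C5 and the phenyl group on C3 stand para to each other.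

The comparison is of electronic energies in the gas phase; the geometries come from B3LYP-D3(BJ)/def2-SVP and stay the same at both levels; each reaction energy is taken between the separate, relaxed molecules of the two sides. For this step the calculation gives a reaction energy of -44.5 kcal/mol at B3LYP-D3(BJ)/def2-SVP and of -41.1 kcal/mol at ωB97M-V/def2-TZVP; the shift is +3.4 kcal/mol. Within the class, over 367 counted steps, the median shift is +3.6 kcal/mol and eight of ten fall between +3.0 kcal/mol and +4.4 kcal/mol; among those counted, this step lies inside that span. On a further step of the class, the class's rule gives its reaction energy at ωB97M-V/def2-TZVP as the one at B3LYP-D3(BJ)/def2-SVP plus 3.6 kcal/mol; the margin is 0.8 kcal/mol, as far as that span reaches from the median; it is the shift's spread that the margin measures: how near either level comes to the true value is another matter. For this step the rule yields -44.5 kcal/mol plus 3.6 kcal/mol, that is -40.9 kcal/mol, where ωB97M-V/def2-TZVP gives -41.1 kcal/mol; the difference, 0.2 kcal/mol, is inside the margin.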